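`C=CC[N:2]=[N+:5]=[N-:7].Fc1ccccc1[C:3]#[CH:6]>>C=CC[n:2]1[n:5][n:7][c:3](-c2ccccc2F)[cH:6]1`

`C=C[N:2]=[N+:5]=[N-:7].Fc1ccccc1[C:3]#[CH:6]>>C=C[n:2]1[n:5][n:7][c:3](-c2ccccc2F)[cH:6]1`

Each of the two reactions drawn here, read from left to right, is a 1,3-dipolar cycloaddition of an azide to an alkyne.

The single change between the two structures lies on N2: the allyl member carries an allyl group there, the vinyl member a vinyl group. In the allyl member a methylene carbon is bonded to N2, and this methylene separates N2 from the carbon-carbon double bond; in the vinyl member a carbon of the double bond is itself bonded to N2. Each azide is a chain of three nitrogens: N2 carries the group, N5 stands in the middle with a formal positive charge, and N7 stands at the end with a formal negative charge. The partner is the same in both reactions: an alkyne, ortho-fluorophenylacetylene, whose triple bond joins C3, which bears the fluorophenyl ring, to C6, which bears a hydrogen. Two bonds form in each reaction: N2-C6 and N7-C3. No bond is drawn as breaking: N2 stays joined to N5, N5 to N7 and C3 to C6, and these atoms close a ring. The changed group therefore sits directly on an atom that gains a bond. Its carbon-carbon double bond takes no part in the new bonds and is drawn unchanged in the product. Each product is a triazole, with a five-membered ring of three nitrogens and two carbons. The group stays on N2, the fluorophenyl ring on C3 and the hydrogen on C6.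

The kind of energy and the level stay the same throughout: electronic energy, at B3LYP-D3(BJ)/def2-SVP; each structure is the one optimised in the gas phase, with the solvent model added by a single-point calculation; for either member a barrier is the height above the separated molecules; at 1.0 kcal/mol or less a gap counts as too close to call. For the allyl member the barrier in the gas phase is 13.3 kcal/mol, for the vinyl member it is 15.5 kcal/mol; the gap is 2.2 kcal/mol, and the lower barrier is the allyl member's. In a conductor-like polarizable continuum model of toluene one finds a barrier of 14.3 kcal/mol for the allyl member and of 16.2 kcal/mol for the vinyl member: the two lie 1.9 kcal/mol apart, and the allyl member has the lower barrier. From the gas phase to the conductor-like model of toluene the allyl member's barrier moves by +1.0 kcal/mol and the vinyl member's by +0.7 kcal/mol: the gap (the vinyl member's barrier less the allyl member's) goes from +2.2 kcal/mol to +1.9 kcal/mol and so moves by 0.3 kcal/mol. Across 420 counted pairs of 327 reactions in this class, 1.2 kcal/mol is the median size of a barrier's move and 0.2 kcal/mol that of a gap's; eight of ten gaps move by 0.5 kcal/mol or less; where the gap is called in the gas phase, in 226 pairs, the order holds in the conductor-like model of toluene in 201, turns in none and is too close to call in 25; this pair is one of those counted. Turning to a further pair of the class, the gap in the gas phase stands for the gap in the conductor-like model of toluene, give or take 0.5 kcal/mol in eight cases of ten; a single barrier is another matter: its median move, 1.2 kcal/mol, is at least twice the gap's, 0.2 kcal/mol; how true the continuum model is lies outside these numbers. This pair's own move of the gap, 0.3 kcal/mol, lies within the 0.5 kcal/mol that covers eight cases of ten; the allyl member has the lower barrier in the gas phase and in the conductor-like model of toluene alike: the order holds.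

How often such an estimate holds was counted on some computed cases of the class; for further cases it may hold less often.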